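`CN(C)[C:9](=[CH2:8])[O:1][CH2:5]/[CH:3]=[CH:2]/F`

A: Start with the ring of atoms in which the bonds change: O1, C5, C3, C2, C8 and C9. In `CN(C)[C:9](=[CH2:8])[O:1][CH2:5]/[CH:3]=[CH:2]/F` five bonds link these six atoms in a chain, and the two ends, C8 and C2, are unbonded.

B: C8 is the methylene end of the double bond at C9, and C9 also carries O1 and the dimethylamino group. C2 is the alkene carbon that bears fluorine. What changes?

A: C8-C2 forms, and O1-C5 breaks. C9-O1 rises to a double bond, C5-C3 rises to a double bond, C8-C9 drops to a single bond, and C3-C2 drops to a single bond. The product is `C=C[C@H](F)CC(=O)N(C)C`, an amide with a vinyl group on the carbon that holds fluorine.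

B: And the shape at the saddle point?

A: There the reacting atoms form a ring of six atoms, a chair. The saddle point and the minima on both sides were optimised at B3LYP-D3(BJ)/def2-SVP in the gas phase; every other level is a single point on those structures.

B: Then the open questions. How high is the barrier at the geometry's own level? What do the three other levels give for it? How does the reaction energy come out at each?

A: The convention comes before any energy: what follows is electronic energy at B3LYP-D3(BJ)/def2-SVP in the gas phase wherever nothing else is named, with each barrier counted from the reactant at its lowest located minimum. For the climb to the chair, the calculation finds a 19.6 kcal/mol barrier in electronic energy above the reactant at its lowest located minimum at B3LYP-D3(BJ)/def2-SVP in the gas phase.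

B: Same method, other basis set?

A: That single point yields a 17.6 kcal/mol barrier in electronic energy above the reactant at its lowest located minimum at B3LYP-D3(BJ)/6-31G(d)//B3LYP-D3(BJ)/def2-SVP in the gas phase.

B: Now the two triple-zeta levels.

A: One of them has a 25.2 kcal/mol barrier in electronic energy above the reactant at its lowest located minimum at M06-2X/def2-TZVP//B3LYP-D3(BJ)/def2-SVP in the gas phase. The other has a 24.5 kcal/mol barrier in electronic energy above the reactant at its lowest located minimum at ωB97M-V/def2-TZVP//B3LYP-D3(BJ)/def2-SVP in the gas phase.

B: Now the reaction energies, in the same order.

A: The geometry's own level has a reaction energy of -35.3 kcal/mol in electronic energy between the separate, relaxed molecules of the two sides at B3LYP-D3(BJ)/def2-SVP in the gas phase. Next stands a reaction energy of -36.6 kcal/mol in electronic energy between the separate, relaxed molecules of the two sides at B3LYP-D3(BJ)/6-31G(d)//B3LYP-D3(BJ)/def2-SVP in the gas phase.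

B: And the remaining two?

A: They come out as a reaction energy of -33.2 kcal/mol in electronic energy between the separate, relaxed molecules of the two sides at M06-2X/def2-TZVP//B3LYP-D3(BJ)/def2-SVP in the gas phase and a reaction energy of -35.4 kcal/mol in electronic energy between the separate, relaxed molecules of the two sides at ωB97M-V/def2-TZVP//B3LYP-D3(BJ)/def2-SVP in the gas phase.

B: Back to the barrier. What is each shift against the geometry's own level?

A: In electronic energy in the gas phase, the change from B3LYP-D3(BJ)/def2-SVP to B3LYP-D3(BJ)/6-31G(d)//B3LYP-D3(BJ)/def2-SVP lowers the barrier, counted from the reactant at its lowest located minimum, by 2.0 kcal/mol. In electronic energy in the gas phase, the change from B3LYP-D3(BJ)/def2-SVP to M06-2X/def2-TZVP//B3LYP-D3(BJ)/def2-SVP raises the barrier, counted from the reactant at its lowest located minimum, by 5.6 kcal/mol.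

B: And the third?

A: In electronic energy in the gas phase, the change from B3LYP-D3(BJ)/def2-SVP to ωB97M-V/def2-TZVP//B3LYP-D3(BJ)/def2-SVP raises the barrier, counted from the reactant at its lowest located minimum, by 4.9 kcal/mol.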